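`CC(C)C[C:10]1=[CH:4][CH2:6][CH:8]=[C:1](C)[CH2:7]1`

The isobutyl group stands on C10 and the methyl group on C1, the two ring neighbours of C7 in `CC(C)C[C:10]1=[CH:4][CH2:6][CH:8]=[C:1](C)[CH2:7]1>>CC(C)C[c:10]1[cH:4][cH:6][cH:8][c:1](C)[cH:7]1.[H][H]`. The step drawn here, read from left to right, is a loss of dihydrogen from a cyclohexa-1,4-diene to an arene. C7 is a ring methylene carbon, and H7 is one of its two hydrogens. Across the six-membered ring lies the second methylene carbon, C6, which carries H6. The neighbours of C6 are C4 and C8, each bearing one hydrogen and no further group. The two ring double bonds of the reactant, C10-C4 and C8-C1, separate the methylene carbons on either side. The reactant is a neutral hydrocarbon with no heteroatom. As drawn, the H6-C6 and C7-H7 bonds break and the H6-H7 bond forms, joining two hydrogens that start on opposite sides of the ring. They leave as one molecule of dihydrogen, `[H][H]`. What is new in the other product, `C[c:1]1[cH:8][cH:6][cH:4][c:10](CC(C)C)[cH:7]1`, is its benzene ring, in which C6 and C7 each bear a single hydrogen. Electronic energies in the gas phase, barriers from the reactant at its lowest located minimum; both levels on geometries from B3LYP-D3(BJ)/def2-SVP. -0.8 kcal/mol: by so much this step's barrier moves from M06-2X/def2-TZVP, 51.1 kcal/mol, to ωB97M-V/def2-TZVP, 50.3 kcal/mol. Eight of ten of the 100 steps of its class computed alike show a move between -1.0 kcal/mol and -0.4 kcal/mol, with a median of -0.8 kcal/mol: this step lies inside that span. What to allow for on a next step of this class computed alike: 0.4 kcal/mol around the barrier at M06-2X/def2-TZVP with the class's median added, as in eight of ten or more of these steps. This step's own barriers, 51.1 kcal/mol at M06-2X/def2-TZVP and 50.3 kcal/mol at ωB97M-V/def2-TZVP, differ by 0.8 kcal/mol; adding the median gives 50.3 kcal/mol and leaves 0.0 kcal/mol: within the allowance. This step is one of the 100 steps counted.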